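`[Au+:3]<-1(<-[C:5](C)#[C:1]1c1c(ncc(c1)-c1cncc(c1)NS(c1ccccc1)(=O)=O)[NH2:4])<-[C:2]1N(C=CN1c1c(cccc1C)C)c1c(cccc1C)C`

The organic partner is a pyridine ring whose carbon next to the ring nitrogen carries the amino group N4, while the neighbouring carbon carries a propynyl group, and the C1-C5 triple bond of that group sits on gold Au3. A second pyridine ring, joined to the first, bears a benzenesulfonamide group. The step reads `[Au+:3]<-1(<-[C:5](C)#[C:1]1c1c(ncc(c1)-c1cncc(c1)NS(c1ccccc1)(=O)=O)[NH2:4])<-[C:2]1N(C=CN1c1c(cccc1C)C)c1c(cccc1C)C>>[Au:3](<-[C:2]1N(C=CN1c1c(C)cccc1C)c1c(cccc1C)C)[C:1]1=[C:5](C)[NH2+:4]c2ncc(cc21)-c1cc(NS(=O)(=O)c2ccccc2)cnc1`.

The step is the attack of an ortho heteroatom on an aryl alkyne bound to gold. Arrows in the drawing mark atoms through which ligands lend electrons to the metal, and arrows from neighbouring carbons stand for one side-on hold. Both energies and geometries come from a neural network potential, OrbMol v2. At the start Au3 carries a dixylyl imidazolylidene carbene. As drawn, C5-N4 forms while Au3-C5 breaks. In the end structure Au3 holds the carbene carbon C2 and the vinyl carbon C1, C1-C5 is a double bond, and C5 keeps its methyl group. N4 now belongs to a five-membered ring fused to the pyridine, and the drawing moves the formal charge from Au3 to N4.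

The drawing leaves open how far each change has run at the transition state. How far has N4 come toward C5, and how far has the metal let C5 go? C5-N4 is 2.27 Å at the transition state and 1.52 Å after the step. Au3-C5 measures 2.72 Å at the saddle, against 2.24 Å before the step and 3.05 Å after the step. Does the metal settle on C1 by then, and how much of the triple bond has gone? Au3-C1 reads 2.08 Å in the transition state, against 2.28 Å before the step and 2.04 Å after the step. C1-C5 comes to 1.26 Å at the saddle, against 1.23 Å before the step and 1.34 Å after the step. What happens to the angle at C1 as the metal slides along the alkyne? Before the step the angle Au3-C1-C5 is 72°, at the transition state 106°, after the step 128°. Does the axis through the metal hold its line between the two carbons? At the transition state the angle C2-Au3-C1 is 179°, after the step 177°.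

What does the crossing cost, and where does the step end? OrbMol v2 was fitted to ωB97M-V/def2-TZVPD; a small network trained at that level on similar steps corrected the electronic energies. The whole bears one positive charge overall, and the counterion was left out. Counting starts at the starting minimum, in gas-phase electronic energy. The climb to the saddle point takes a barrier that comes to 19.0 kcal/mol. The barrier rests on a single initial conformer. The step ends 2.3 kcal/mol below its start, and the saddle point stands at 21.3 kcal/mol for the reverse step. The electronic energies hold no zero-point energy. This is a single step of the cycle, from a complex treated as already formed.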